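A: The reaction as drawn is `[CH:3](=[CH:2]\c1c(C(F)(F)F)c(c(cc1)Sc1c(OC)cccc1)Cl)/C(=O)N1CCC(C(O)=O)CC1.o1[cH:9][cH:8][cH:1][cH:4]1>>C(=O)(O)C1CCN(C([C@@H:3]2[C@@H:2](c3c(c(Cl)c(cc3)Sc3ccccc3OC)C(F)(F)F)[C@@H:4]3[CH:1]=[CH:8][C@H:9]2O3)=O)CC1`. C2-C4 forms and C3-C9 forms. C2 and C3 are the alkene carbons of the substrate; C4 and C9 are the furan carbons that flank its oxygen.

B: And the bonds around those atoms?

A: C2-C3 becomes a single bond, C4-C1 and C8-C9 each drop to a single bond, and C1-C8 becomes a double bond. In the product the oxygen bridges C4 and C9, and C2, C3, C9, C8, C1 and C4 make up one carbon ring. As drawn, the step is a Diels-Alder reaction.

B: What sits on the reacting atoms?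

A: C2 carries the aryl ring, with a trifluoromethyl group next to the point of attachment. C3 carries the amide carbonyl, whose nitrogen belongs to a six-membered ring bearing the carboxylic acid. C4, C1, C8 and C9 carry hydrogen only.

B: The two ends of the alkene differ, then. Is the shorter forming bond at the aryl end or at the amide end?

A: C3-C9 in the transition structure, 2.16 Å, is longer than C2-C4, 2.05 Å.

B: And how far have the bonds changed there?

A: GFN2-xTB supplied the Wiberg bond orders and the charges. The transition state has C2-C4 with a bond order of 0.40 at the saddle point and C3-C9 with a bond order of 0.36.

B: What about the alkene and the furan ring?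

A: The alkene has C2-C3 with a bond order of 1.38. The furan ring has C4-C1 with a bond order of 1.29, C1-C8 with a bond order of 1.57 and C8-C9 with a bond order of 1.30.

B: Which partner gives electrons, and which receives them?

A: The furan has given up electron density at the saddle point, and the substrate has taken up electron density at the transition state.

B: How high does the barrier lie?

A: The neural network potential OrbMol v2 yielded structures and energies. The potential was fitted to ωB97M-V/def2-TZVPD. Energies and geometries both carry a correction from a small network taught on similar steps at the potential's target DFT level. The measure is gas-phase electronic energy, from the complex of both partners. For this step the calculation shows a barrier of 25.6 kcal/mol. The start is one located arrangement of the partners, in one conformer, which need not be the lowest.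

B: And what is the energy balance of the step?

A: The optimised structures give a -4.3 kcal/mol reaction energy between the minima at either end. The carbonyl group on the alkene lies under the diene (endo), and the other approach is not told here.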